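What is the barrier of the step below, and how does its number depend on the starting point of the count and on the calculation behind it?

The ring in which the bonds change is drawn in `CC(C)(C)[N+:9](=[CH2:4])[O-:2].C[Se][CH:8]=[CH2:6]>>C[Se][C@H:8]1[O:2][N:9](C(C)(C)C)[CH2:4][CH2:6]1`: five atoms, C4, N9 and O2 from one partner and C6 and C8 from the other. In `[CH2:4]=[N+:9]([O-:2])C(C)(C)C`, C4 is doubly bonded to N9, which carries the tert-butyl group and O2, with a formal plus charge on N9 and a formal minus charge on O2. In `[CH2:6]=[CH:8][Se]C`, C8 is doubly bonded to C6 and carries the methylseleno group. As drawn, from left to right, this step is a 1,3-dipolar cycloaddition of a nitrone to an alkene. Two bonds must form, C4-C6 and O2-C8. C4-N9 drops to a single bond, and C6-C8 drops to a single bond. The transition state has the endo shape, with the methylseleno group as the reference group.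

Three questions stand open. How high does the saddle point lie? Above which starting point is that height counted? How far does the number move when the level of theory or the medium changes?

For the energies, unless the sentence names something else, read every energy as electronic energy at ωB97M-V/def2-TZVP on geometries from B3LYP-D3(BJ)/def2-SVP in the gas phase and every barrier as measured from the separated molecules. The saddle point of this step has a barrier that comes to 12.8 kcal/mol in electronic energy above the separated molecules at ωB97M-V/def2-TZVP//B3LYP-D3(BJ)/def2-SVP in the gas phase.

Now the starting point. The two partners also form a complex, the minimum at the reactant end of the path, and that minimum is a starting point of its own. The same saddle point carries a barrier that comes to 18.7 kcal/mol in electronic energy above the complex of the two partners at ωB97M-V/def2-TZVP//B3LYP-D3(BJ)/def2-SVP in the gas phase. The two zeros can also be compared at the level of the geometries. There, counted from the complex of the two partners the barrier in electronic energy at B3LYP-D3(BJ)/def2-SVP in the gas phase is 8.2 kcal/mol higher than counted from the separated molecules. One caution: in a basis of this size each partner borrows the other's basis functions once the two are close, which lowers the complex and the transition state by a few kcal/mol against the separated molecules (basis-set superposition).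

The next question is the level of theory. One set of structures, the saddle point and the minima on both sides as optimised at B3LYP-D3(BJ)/def2-SVP, gives a barrier in electronic energy above the separated molecules in the gas phase of 6.5 kcal/mol at B3LYP-D3(BJ)/def2-SVP, 5.9 kcal/mol at B3LYP-D3(BJ)/6-31G(d), 5.4 kcal/mol at PBE0-D3(BJ)/def2-SVP, 9.7 kcal/mol at PBE0-D3(BJ)/def2-TZVP and 12.8 kcal/mol at ωB97M-V/def2-TZVP. Each of these values can be set against the level of the geometries. Taking them in turn, with B3LYP-D3(BJ)/def2-SVP as the reference, B3LYP-D3(BJ)/6-31G(d)//B3LYP-D3(BJ)/def2-SVP moves the barrier, counted from the separated molecules, by no more than 0.6 kcal/mol, in electronic energy in the gas phase: the two values count as about the same. Next, with B3LYP-D3(BJ)/def2-SVP as the reference, PBE0-D3(BJ)/def2-SVP//B3LYP-D3(BJ)/def2-SVP gives a barrier, counted from the separated molecules, that is 1.1 kcal/mol lower, in electronic energy in the gas phase. The last of these comparisons runs as follows: with B3LYP-D3(BJ)/def2-SVP as the reference, PBE0-D3(BJ)/def2-TZVP//B3LYP-D3(BJ)/def2-SVP gives a barrier, counted from the separated molecules, that is 3.2 kcal/mol higher, in electronic energy in the gas phase.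

The medium comes last, in four continuum treatments. For the first medium, going from the gas phase to the SMD (solvation model based on density) continuum model of toluene at B3LYP-D3(BJ)/def2-SVP, in electronic energy, raises the barrier, counted from the separated molecules, by 1.4 kcal/mol, and going from the gas phase to a conductor-like polarizable continuum model of toluene at B3LYP-D3(BJ)/def2-SVP, in electronic energy, raises the barrier, counted from the separated molecules, by 2.1 kcal/mol. For the second medium, going from the gas phase to the SMD (solvation model based on density) continuum model of acetonitrile at B3LYP-D3(BJ)/def2-SVP, in electronic energy, raises the barrier, counted from the separated molecules, by 2.7 kcal/mol, and going from the gas phase to a conductor-like polarizable continuum model of acetonitrile at B3LYP-D3(BJ)/def2-SVP, in electronic energy, raises the barrier, counted from the separated molecules, by 3.9 kcal/mol.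

Where does the step lead? The product `C[Se][C@@H]1CCN(C(C)(C)C)O1` is a five-membered ring of one oxygen, one nitrogen and three carbons. The step has a reaction energy of -21.6 kcal/mol in electronic energy between the minima at the two ends of the path at B3LYP-D3(BJ)/def2-SVP in the gas phase. The path has a reaction energy of -26.7 kcal/mol in electronic energy between the minima at the two ends of the path at ωB97M-V/def2-TZVP//B3LYP-D3(BJ)/def2-SVP in the gas phase.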